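`C/[N:4]=[N+:2](\C)[N-:6]C(=O)C(F)(F)F.C1C[CH:7]=[CH:8]O1>>C[N:4]1[N:2](C)[N:6](C(=O)C(F)(F)F)[C@H:7]2CCO[C@@H:8]12`

`COC(=O)[N-:6]/[N+:2](C)=[N:4]/C.C1C[CH:7]=[CH:8]O1>>COC(=O)[N:6]1[N:2](C)[N:4](C)[C@@H:8]2OCC[C@H:7]12`

One class holds both reactions shown: taken from left to right as drawn, either one is a 1,3-dipolar cycloaddition of an azimine to an alkene.

The trifluoroacetyl member and the methoxycarbonyl member share one alkene and one azimine core. Each left-hand side holds two molecules. The alkene is a five-membered ring with one oxygen; its double bond joins C8, the carbon bonded to the ring oxygen, to C7, the carbon bonded to a ring methylene. The azimine is an open chain of three nitrogens, N4, N2 and N6. N4 carries a methyl group and a double bond to N2, N2 carries a methyl group and a formal positive charge, and N6 carries a formal negative charge and the varied group.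

Each right-hand side holds one molecule with no formal charges. Its two five-membered rings are fused at C8-C7: the oxygen ring of the alkene and a new ring of N4, N2, N6, C7 and C8. The right-hand side has two bonds that the left-hand side lacks, N4-C8 and N6-C7. N4-N2 drops to a single bond, and C8-C7 drops to a single bond.

The changed group stands on N6: trifluoroacetyl in the trifluoroacetyl member, methoxycarbonyl in the methoxycarbonyl member. Its carbonyl carbon is bonded directly to N6 on both sides of each reaction, so the group sits on an atom whose bonds change. That carbonyl carbon bears a trifluoromethyl group in the trifluoroacetyl member and a methoxy group in the methoxycarbonyl member, each two bonds from N6.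

One definition serves both members: right-hand side less left-hand side, taken between the separate, relaxed molecules of the two sides; only the level changes; the reaction energies stay electronic and in the gas phase; structures are not part of the comparison: reactants and products are those optimised at B3LYP-D3(BJ)/def2-SVP for both levels; which member has the lower, that is the more negative, reaction energy is said only for differences above 1.0 kcal/mol.

At B3LYP-D3(BJ)/def2-SVP the trifluoroacetyl member shows a reaction energy of -46.9 kcal/mol, the methoxycarbonyl member one of -49.0 kcal/mol: a difference of 2.1 kcal/mol, and the methoxycarbonyl member lies lower.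

At ωB97M-V/def2-TZVP, -47.6 kcal/mol is computed as the reaction energy of the trifluoroacetyl member, -50.0 kcal/mol as that of the methoxycarbonyl member; the two differ by 2.4 kcal/mol, with the methoxycarbonyl member the lower.

On paper, the methoxycarbonyl member's reaction forwards and the trifluoroacetyl member's backwards add up to an exchange, whose energy is the methoxycarbonyl member's reaction energy less the trifluoroacetyl member's.

Putting ωB97M-V/def2-TZVP in place of B3LYP-D3(BJ)/def2-SVP shifts the trifluoroacetyl member's reaction energy by -0.7 kcal/mol and the methoxycarbonyl member's by -1.0 kcal/mol; the difference between the two changes by 0.3 kcal/mol, from -2.1 kcal/mol to -2.4 kcal/mol.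

Within the class (300 counted pairs from 222 reactions), by size, reaction energies shift by 1.4 kcal/mol in the median and differences change by 0.8 kcal/mol; eight in ten differences change by no more than 1.4 kcal/mol; a lower member can be named at B3LYP-D3(BJ)/def2-SVP in 235 pairs: at ωB97M-V/def2-TZVP the same member is lower in 214, the other in none, and the call is too close in 21; this pair is one of the pairs counted for the class.

In the case of one more pair from this class, the difference at B3LYP-D3(BJ)/def2-SVP is kept as the estimate at ωB97M-V/def2-TZVP, with 1.4 kcal/mol either way covering eight cases out of ten; in 214 of the 235 ranked pairs the lower member stays the same; for a single reaction energy the median shift is 1.4 kcal/mol: above a difference's 0.8 kcal/mol, yet under twice that; the 1.4 kcal/mol reflects how the differences scatter, not how accurate either level is.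

Carried over unchanged, this pair's difference would be off by 0.3 kcal/mol, within the 1.4 kcal/mol allowed; at B3LYP-D3(BJ)/def2-SVP as at ωB97M-V/def2-TZVP, the lower reaction energy belongs to the methoxycarbonyl member.

How often such an estimate holds was counted on some computed cases of the class; for further cases it may hold less often.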